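`C[N+:3](=[CH2:4])[N-:6]C(=O)C(F)(F)F.COC(=O)O[CH:1]=[CH2:5]`

Notes to self: one saddle point, several levels.

Start with what sits where. In the first molecule, N6 carries the trifluoroacetyl group and a formal negative charge. Its neighbour N3 carries a methyl group, a formal positive charge and a double bond to the methylene end C4. In the alkene, C1 carries the methoxycarbonyloxy group through its oxygen, and C5 is the methylene end. The reaction as drawn is `C[N+:3](=[CH2:4])[N-:6]C(=O)C(F)(F)F.COC(=O)O[CH:1]=[CH2:5]>>COC(=O)O[C@@H:1]1[CH2:4][N:3](C)[N:6](C(=O)C(F)(F)F)[CH2:5]1`.

As drawn, from left to right, this step is a 1,3-dipolar cycloaddition of an azomethine imine to an alkene.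

Two bonds form, C4-C1 and N6-C5. C4-N3 drops to a single bond, and so does C1-C5. The product is a five-membered ring with the methyl group and the trifluoroacetyl group on its two neighbouring nitrogens, and the methoxycarbonyloxy group on the carbon between the two methylene carbons. The saddle point has the endo shape, with the methoxycarbonyloxy group as the reference group.

The saddle point and the minima on both sides were optimised at B3LYP-D3(BJ)/def2-SVP in gas phase, and every other level here is a single point on those structures. So what is open? How high is the barrier at the geometry's own level? What happens to that number when the basis set changes, and what happens when the name of the functional changes too?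

Unless the sentence names something else, read every energy as electronic energy at B3LYP-D3(BJ)/def2-SVP in the gas phase and every barrier as measured from the separated molecules.

Take the shifts before any barrier, beginning with the two levels that differ from the reference in basis set alone. With B3LYP-D3(BJ)/def2-SVP as the reference, B3LYP-D3(BJ)/6-31G(d)//B3LYP-D3(BJ)/def2-SVP moves the barrier, counted from the separated molecules, by no more than 0.4 kcal/mol, in electronic energy in the gas phase: the two values count as about the same. With B3LYP-D3(BJ)/def2-SVP as the reference, B3LYP-D3(BJ)/def2-TZVP//B3LYP-D3(BJ)/def2-SVP gives a barrier, counted from the separated molecules, that is 5.3 kcal/mol higher, in electronic energy in the gas phase.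

Then come the two levels with a different functional in their names. With B3LYP-D3(BJ)/def2-SVP as the reference, PBE0-D3(BJ)/def2-TZVP//B3LYP-D3(BJ)/def2-SVP gives a barrier, counted from the separated molecules, that is 3.7 kcal/mol higher, in electronic energy in the gas phase. With B3LYP-D3(BJ)/def2-SVP as the reference, ωB97X-D/def2-SVP//B3LYP-D3(BJ)/def2-SVP gives a barrier, counted from the separated molecules, that is 3.2 kcal/mol higher, in electronic energy in the gas phase.

Now the barriers themselves, with the geometry's own level at the head of the list and the others in the same order. One set of structures, the saddle point and the minima on both sides as optimised at B3LYP-D3(BJ)/def2-SVP, gives a barrier in electronic energy above the separated molecules in the gas phase of 4.8 kcal/mol at B3LYP-D3(BJ)/def2-SVP, 4.4 kcal/mol at B3LYP-D3(BJ)/6-31G(d), 10.1 kcal/mol at B3LYP-D3(BJ)/def2-TZVP, 8.5 kcal/mol at PBE0-D3(BJ)/def2-TZVP and 8.0 kcal/mol at ωB97X-D/def2-SVP.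

What about the energy between the two ends of the step? Keeping the same order of levels, the reference entry is a reaction energy of -46.1 kcal/mol at B3LYP-D3(BJ)/def2-SVP in the gas phase, in electronic energy, between the separate, relaxed molecules of the two sides. The two basis-set entries are a reaction energy of -46.5 kcal/mol at B3LYP-D3(BJ)/6-31G(d)//B3LYP-D3(BJ)/def2-SVP in the gas phase, in electronic energy, between the separate, relaxed molecules of the two sides and a reaction energy of -37.2 kcal/mol at B3LYP-D3(BJ)/def2-TZVP//B3LYP-D3(BJ)/def2-SVP in the gas phase, in electronic energy, between the separate, relaxed molecules of the two sides. The last two levels on my list give a reaction energy of -47.2 kcal/mol at PBE0-D3(BJ)/def2-TZVP//B3LYP-D3(BJ)/def2-SVP in the gas phase, in electronic energy, between the separate, relaxed molecules of the two sides and a reaction energy of -54.0 kcal/mol at ωB97X-D/def2-SVP//B3LYP-D3(BJ)/def2-SVP in the gas phase, in electronic energy, between the separate, relaxed molecules of the two sides.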